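`C[S@+:9]([CH2-:3])[CH2:7][CH2:2]c1ccccc1F`

H2-C3 has to be made, and H2-C2 and C7-S9 have to be broken, in this reaction: `C[S@+:9]([CH2-:3])[CH2:7][CH2:2]c1ccccc1F>>C[S:9][CH3:3].Fc1ccccc1[CH:2]=[CH2:7]`. The step drawn here, read from left to right, is an alpha',beta elimination of a free sulfonium ylide over five centres, the ylide carbon taking the beta hydrogen, giving an alkene and a sulfide. The left side is a single molecule, the sulfonium ylide `[CH2-:3][S@@+:9](C)[CH2:7][CH2:2]c1ccccc1F`. Its sulfur, S9, carries a formal positive charge, and the ylide carbon C3, bonded directly to S9, carries a formal negative charge. S9 is also drawn as a stereocentre. The right side is two neutral molecules: the sulfide `C[S:9][CH3:3]`, which is dimethyl sulfide, and the alkene `[CH2:7]=[CH:2]c1ccccc1F`, which is ortho-fluorostyrene. The new H2-C3 bond turns the ylide carbon into a methyl group of the sulfide, and the formal negative charge on C3 is gone. Breaking C7-S9 removes the formal positive charge on S9 and cuts the sulfur away from the two-carbon chain. The sulfide has two identical methyl groups on its sulfur and no stereocentre. H2 comes from C2, the benzylic carbon, which bears the ortho-fluorophenyl ring, with the fluorine on the ring position next to the one bonded to C2. C7 is a methylene carbon. With H2-C2 and C7-S9 both broken, C2-C7 rises to a double bond, the vinyl group of the alkene. The class is one in which one molecule becomes two; the geometries, the harmonic frequencies and the energies all come from one level, B3LYP-D3(BJ)/def2-SVP in the gas phase; the two reaction energies told here are taken between the separate, relaxed molecules of the two sides, as the product side's energy less the reactant side's; each species counts as an ideal gas at 1 atm, 298.15 K. A correction of -13.1 kcal/mol leads from this step's reaction energy of -33.2 kcal/mol in electronic energy to -46.3 kcal/mol in free energy. -12.3 kcal/mol is the entropy term by itself: splitting one molecule into two trades vibration for translation and rotation; zero-point energy and thermal enthalpy make up the other -0.8 kcal/mol of the correction. Leaving the class aside and counting all 8,144 computed steps in which one molecule becomes two, none larger than 24 non-hydrogen atoms, the median of the corrections is -15.1 kcal/mol and four in five fall between -17.1 kcal/mol and -13.3 kcal/mol; a step of an unknown class can go by this: take 15.1 kcal/mol off its electronic reaction energy, give or take 2.0 kcal/mol. That margin comes from the steps counted, most of which lose a small molecule, and does not hold for every class: many steps that split a molecule take off about 18 kcal/mol. Set apart as this class, 50 counted steps show a median correction of -12.9 kcal/mol, with -13.6 kcal/mol to -11.8 kcal/mol for four in five; the step told here stands inside that range. Knowing the class sharpens the estimate: take 12.9 kcal/mol off the electronic reaction energy of a further step to reach the one in free energy, margin 1.1 kcal/mol, that range's farthest reach from its median; such a margin covers the correction alone and says nothing of how accurate either reaction energy is. This step by the coarser rule: -48.3 kcal/mol, against -46.3 kcal/mol from the calculation, a gap of 2.0 kcal/mol, inside that rule's margin of 2.0 kcal/mol. The class's rule yields -33.2 kcal/mol less 12.9 kcal/mol, that is -46.1 kcal/mol, and leaves 0.2 kcal/mol to the computed -46.3 kcal/mol: inside the class's margin of 1.1 kcal/mol; of the two the class's rule lands nearer.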